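Bonds to track in `O=[c:5]1[o:8][n:3][c:9](-[c:1]2ccc(-c3ccccc3Cl)cc2)[o:7]1>>O=[C:5]=[O:8].Clc1ccccc1-c1cc[c:1]([N:3]=[C:9]=[O:7])cc1`: C1-N3 forms, C1-C9 breaks, N3-O8 breaks, C5-O7 breaks. As drawn, from left to right, this step is a loss of carbon dioxide from a dioxazolone to an isocyanate (the Lossen type).

Reading the drawing again for my notes: the reactant is a five-membered ring that carries an aryl group, and the chlorophenyl ring on that aryl group stays out of the bond changes. The ring atoms are C5, O8, N3, C9 and O7, and the aryl group is attached at C9 through C1. That aryl group has to move from carbon to nitrogen, with C1 ending up on N3. C5 leaves with O8 and its exocyclic oxygen as carbon dioxide. C9-O7 rises to a double bond, and O8-C5 rises to a double bond.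

What is open? How high is the saddle point of this step? And once I have a height, which number do I write down as the barrier, given that one saddle point can be quoted in several ways?

Convention for everything below: unless something else is named, an energy here is an electronic energy at ωB97M-V/def2-TZVP on geometries from B3LYP-D3(BJ)/def2-SVP in the gas phase, and a barrier is counted from the reactant at its lowest located minimum. The calculation gives a barrier in electronic energy above the reactant at its lowest located minimum at ωB97M-V/def2-TZVP//B3LYP-D3(BJ)/def2-SVP in the gas phase that comes to 45.1 kcal/mol.

Now the kinds of energy, one at a time, for the same saddle point. The saddle point then carries a barrier in electronic energy with zero-point energy above the reactant at its lowest located minimum at ωB97M-V/def2-TZVP//B3LYP-D3(BJ)/def2-SVP in the gas phase that comes to 41.9 kcal/mol. Written as a shift, going from electronic energy to electronic energy with zero-point energy at B3LYP-D3(BJ)/def2-SVP in the gas phase lowers the barrier, counted from the reactant at its lowest located minimum, by 3.3 kcal/mol. Enthalpy is the next kind. Here the computed step has a barrier in enthalpy above the reactant at its lowest located minimum at ωB97M-V/def2-TZVP//B3LYP-D3(BJ)/def2-SVP in the gas phase that comes to 42.7 kcal/mol. Then free energy, with every mode treated as harmonic. The step carries a barrier in free energy (harmonic, 1 atm) above the reactant at its lowest located minimum at ωB97M-V/def2-TZVP//B3LYP-D3(BJ)/def2-SVP in the gas phase that comes to 40.3 kcal/mol. The low modes get their own treatment next. With that treatment the saddle point has a barrier in free energy (low modes after Grimme, 1 atm) above the reactant at its lowest located minimum at ωB97M-V/def2-TZVP//B3LYP-D3(BJ)/def2-SVP in the gas phase that comes to 40.9 kcal/mol. For my notes, going from electronic energy to free energy (low modes after Grimme, 1 atm) at B3LYP-D3(BJ)/def2-SVP in the gas phase lowers the barrier, counted from the reactant at its lowest located minimum, by 4.3 kcal/mol.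

One term remains. The standard state of a free energy for a dissolved species is the reference concentration at which that species is taken to stand. Changing it gives a barrier in free energy (harmonic, 1 M) above the reactant at its lowest located minimum at ωB97M-V/def2-TZVP//B3LYP-D3(BJ)/def2-SVP in the gas phase that comes to 40.3 kcal/mol. The low-mode version carries a barrier in free energy (low modes after Grimme, 1 M) above the reactant at its lowest located minimum at ωB97M-V/def2-TZVP//B3LYP-D3(BJ)/def2-SVP in the gas phase that comes to 40.9 kcal/mol.

From where is all this counted? One molecule enters the step. The path has its own end point as a second zero. Counted that way, the calculation has a barrier in electronic energy above the minimum at the reactant end of the path at ωB97M-V/def2-TZVP//B3LYP-D3(BJ)/def2-SVP in the gas phase that comes to 45.1 kcal/mol.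

Where does the step lead?

The step has a reaction energy of -40.6 kcal/mol in electronic energy between the minima at the two ends of the path at ωB97M-V/def2-TZVP//B3LYP-D3(BJ)/def2-SVP in the gas phase.

The path shows a reaction energy of -45.6 kcal/mol in electronic energy between the minima at the two ends of the path at B3LYP-D3(BJ)/def2-SVP in the gas phase.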